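What happens to the bonds when this diazo compound meets this cyano compound, and what barrier does the step carry, both by itself and among the steps of its class?

As drawn, `COC(=O)[C:2](C#N)=[N+:4]=[N-:5].FC(F)(F)[C:8]#[N:3]>>COC(=O)[C@:2]1(C#N)[N:4]=[N:5][N:3]=[C:8]1C(F)(F)F` has a methyl ester group and a cyano group on C2, and a trifluoromethyl group on C8. As drawn, from left to right, this step is a 1,3-dipolar cycloaddition of a diazo compound to a cyano group.

In the diazo compound `COC(=O)[C:2](C#N)=[N+:4]=[N-:5]`, C2 carries no hydrogen and is doubly bonded to N4, which bears a formal positive charge. N5 stands at the end of that chain and bears a formal negative charge. In `[N:3]#[C:8]C(F)(F)F`, C8 is triply bonded to N3, and N3 has no other substituent. Two bonds form: C2-C8 joins the two labelled carbons, and N5-N3 joins the two terminal nitrogens. C2-N4 drops to a single bond, and C8-N3 drops to a double bond.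

The product `COC(=O)[C@:2]1(C#N)[N:4]=[N:5][N:3]=[C:8]1C(F)(F)F` is a neutral ring of five atoms, with two carbons and three nitrogens in the sequence C2, N4, N5, N3, C8. C2 now bears four substituents, the ester group, the cyano group, N4 and C8, and is drawn as a stereocentre. C8 now bears C2 as well as its trifluoromethyl group.

At the saddle point the reacting atoms form a ring of five atoms, and the structure is s-cis: the oxygen of the carbonyl group on C2 lies on the same side of its bond to C2 as the double bond C2-N4.

On geometries from B3LYP-D3(BJ)/def2-SVP throughout: electronic energies in the gas phase, with barriers from the separated molecules. The barrier of this step: 19.7 kcal/mol at B3LYP-D3(BJ)/def2-SVP; 24.4 kcal/mol at ωB97M-V/def2-TZVP; the move, +4.7 kcal/mol. In its class 57 steps are computed alike, median move +3.6 kcal/mol; eight of ten of those steps lie between +2.9 kcal/mol and +7.8 kcal/mol: this step lies inside that span. The steps scatter around the class's median move, +3.6 kcal/mol, by more than its size, so mind the allowance first; take the barrier at B3LYP-D3(BJ)/def2-SVP of a next step computed alike and add the median of its class; the barrier at ωB97M-V/def2-TZVP should lie within 4.2 kcal/mol of that: no fewer than eight of ten counted steps lay within the allowance. The bare distance between this step's two barriers is 4.7 kcal/mol; the class's median added gives a sum of 23.3 kcal/mol, 1.1 kcal/mol away: within the allowance. None of the 57 steps counted is this step.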